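`C[C:1]#[N+:9][O-:8].CO/[CH:6]=[CH:2]\C`

A methyl group sits on C1, a second methyl group on C2 and a methoxy group on C6 in the reaction `C[C:1]#[N+:9][O-:8].CO/[CH:6]=[CH:2]\C>>CO[C@@H:6]1[O:8][N:9]=[C:1](C)[C@@H:2]1C`. The step drawn here, read from left to right, is a 1,3-dipolar cycloaddition of a nitrile oxide to an alkene. The nitrile oxide `C[C:1]#[N+:9][O-:8]` offers a chain of three reacting atoms, C1, N9 and O8. C1 is joined to N9 by a triple bond and carries the methyl group as its one substituent; N9 is joined to O8 by a single bond. N9 bears a formal positive charge and O8 a formal negative charge. The alkene `C/[CH:2]=[CH:6]\OC` has its double bond between C2 and C6, and each of these carbons holds one hydrogen. C6 carries the methoxy group through its oxygen, which stays outside the reacting atoms, and C2 carries the methyl group; the two groups are drawn cis across the double bond. Two bonds form between the partners: C1-C2 forms at the carbon end of the chain, on the methyl-bearing alkene carbon, and O8-C6 forms at the oxygen end, on the methoxy-bearing carbon. C1-N9 drops to a double bond, and C2-C6 drops to a single bond. N9-O8 is drawn as a single bond on both sides of the arrow. At the saddle point C1, C2, C6, O8 and N9 form a ring of five atoms. The product `CO[C@@H:6]1[O:8][N:9]=[C:1](C)[C@@H:2]1C` is a neutral five-membered ring closed by the two new bonds: C6 now bears O8, the methoxy group and a hydrogen, and C2 bears C1, the methyl group and a hydrogen, each drawn as a stereocentre. On geometries from B3LYP-D3(BJ)/def2-SVP throughout: electronic energies in the gas phase, with barriers from the separated molecules. -2.4 kcal/mol: by so much this step's barrier moves from M06-2X/def2-TZVP, 14.9 kcal/mol, to ωB97M-V/def2-TZVP, 12.5 kcal/mol. Its class, 1,453 steps computed alike, has a median of -3.1 kcal/mol for that change, with eight of ten from -3.7 kcal/mol to -2.2 kcal/mol: this step lies inside that span. The barrier at M06-2X/def2-TZVP with the class's median added came within 0.9 kcal/mol of the barrier at ωB97M-V/def2-TZVP in eight of ten or more of these steps: allow for as much on a next step of the class. On this step itself 14.9 kcal/mol with the median added gives 11.8 kcal/mol, 0.7 kcal/mol from the 12.5 kcal/mol at ωB97M-V/def2-TZVP: within that allowance.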